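What would a forecaster think on seeing only these two structures? The forecaster thought of a dipole meeting an alkene that carries two cyano groups on one carbon. I want to retrace that reasoning, then go through the calculation item by item.

The drawing comes before anything else. Partner A is `C[N-:8][N+:5]#[C:9]C(F)(F)F`, which bears N5, N8 and C9, and partner B is `[CH2:1]=[C:3](C#N)C#N`, which bears C1 and C3. The whole change is `C[N-:8][N+:5]#[C:9]C(F)(F)F.N#C[C:3](C#N)=[CH2:1]>>C[N:8]1[N:5]=[C:9](C(F)(F)F)[CH2:1][C:3]1(C#N)C#N`. Two new bonds are needed. C9-C1 forms, and N8-C3 forms. With both in place a five-membered ring is closed, as drawn in `C[N:8]1[N:5]=[C:9](C(F)(F)F)[CH2:1][C:3]1(C#N)C#N`. C9 bears the trifluoromethyl group. N8 bears a methyl group. C1 is a methylene end, and C3 bears both cyano groups.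

Now the reasoning. The forecaster reasoned that the two cyano groups would pull electron density out of the alkene. It reasoned that the methylene carbon should then be the place where the carbon end of the dipole attacks. The trifluoromethyl group was expected to weaken the dipole as a donor, while the methyl group on nitrogen was expected to give some of that back. From such a polarised pair the forecaster expected the carbon-carbon contact to be the tighter of the two at the saddle point. The nitrogen-carbon contact should stay long, in the forecaster's view, because the carbon it reaches for carries two cyano groups. The forecaster argued that a good match of donor and acceptor should keep the barrier in the low range. It reasoned that reactive partners and a strong release of energy should put the saddle point early on the path.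

I take the geometry before the energies. In the optimised saddle point I find C9-C1 measuring 2.24 Å at the transition state. On that carbon-carbon distance, the forecast of 2.20 Å for C9-C1 came out 0.04 Å too short, which counts as a hit. The other contact comes next, with N8-C3 measuring 2.86 Å. The forecast of 2.70 Å for N8-C3 came out 0.16 Å too short. For scale I note the ring as it ends, with C9-C1 measuring 1.51 Å at the product end of the path and N8-C3 measuring 1.48 Å.

How far along are the bonds at that point? I need a convention here: by bond order is meant the Wiberg bond order in the IAO basis, by charge the IAO charge, at B3LYP-D3(BJ)/def2-SVP. With that fixed, C9-C1 has made 23% of its change in bond order at the transition state, and N8-C3 has made 7% of its change in bond order. The motion across the saddle point has a single imaginary frequency of 175i cm-1. Within it, of the stretching of the two forming bonds in the imaginary mode, C9-C1 makes up 84%. Over both bonds, the two forming bonds have made 15% of their change in bond order on average at the transition state. As to where the saddle point lies on the path, the blind forecast that the transition state would be early holds: the saddle point is early.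

Now the orbitals of the two molecules. The gap from the HOMO of partner B to the LUMO of partner A at B3LYP-D3(BJ)/def2-SVP, 7.2 eV, is larger than the gap from the HOMO of partner A to the LUMO of partner B at B3LYP-D3(BJ)/def2-SVP, 4.0 eV.

Then the energies, and again a convention before any value: the level is ωB97M-V/def2-TZVP//B3LYP-D3(BJ)/def2-SVP in the gas phase and the energies are given in electronic energy, unless something else is named; a barrier is counted from the separated molecules. I split the saddle point into its parts. Bending the molecules costs something, and the electronic distortion energy of partner A at B3LYP-D3(BJ)/def2-SVP in the gas phase, 4.1 kcal/mol, is larger than that of partner B, 2.5 kcal/mol. Against that stands an electronic interaction energy of -14.1 kcal/mol between the two distorted partners at the transition state at B3LYP-D3(BJ)/def2-SVP in the gas phase. The ring closure as a whole comes with a -66.9 kcal/mol reaction energy in electronic energy between the separate, relaxed molecules of the two sides at ωB97M-V/def2-TZVP//B3LYP-D3(BJ)/def2-SVP in the gas phase. A solvent model is worth one check: going from the gas phase to the SMD (solvation model based on density) continuum model of acetonitrile at B3LYP-D3(BJ)/def2-SVP, in electronic energy, moves the barrier, counted from the separated molecules, by 0.5 kcal/mol, which counts as about the same.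

The height of the saddle point is what remains. One method on the same geometry yields a -3.7 kcal/mol barrier in electronic energy above the separated molecules at B3LYP-D3(BJ)/def2-TZVP//B3LYP-D3(BJ)/def2-SVP in the gas phase. The reference method returns a -1.4 kcal/mol barrier in electronic energy above the separated molecules at ωB97M-V/def2-TZVP//B3LYP-D3(BJ)/def2-SVP in the gas phase. Set against that value, the blind forecast of 7.0 kcal/mol for the barrier in electronic energy above the separated molecules at ωB97M-V/def2-TZVP//B3LYP-D3(BJ)/def2-SVP in the gas phase came out 8.4 kcal/mol too high.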